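Start with what you can read off the drawing, the groups on the reacting atoms: `O=C1C[CH:3]([C:8]#[N:6])C1>>O=C1C[CH:3]([N+:6]#[C-:8])C1`. You see a cyclobutanone in which C3, a ring carbon, bears one hydrogen and a cyano group, with C8 as the cyano carbon and N6 as the cyano nitrogen. In this step, as in every member of its class, a carbon-nitrogen bond forms and a carbon-carbon bond breaks; the members are steps that start from one molecule, all from two public data sets and recomputed here. Of a structure only the changing bonds, and which of them have an atom in common, decide on membership; 10 non-hydrogen atoms is the largest member's size. What are the neighbours of C3 in the ring? Two methylene carbons flank it, and each of them is bonded to the ketone carbon, so the carbonyl group stands across the four-membered ring from C3. And what does C8 carry? It has C3 on one side and a triple bond to N6 on the other, and N6 bears nothing else; neither atom has a formal charge as drawn. Which bonds must change, then? You can name them straight away: C3-C8 breaks and C3-N6 forms, in the same step. What do you get? An isocyanide: C3 now bears N6, N6 carries a formal positive charge, and C8, now the terminal atom, carries a formal negative charge. The geometries come from B3LYP-D3(BJ)/def2-SVP; the barriers, electronic energies in the gas phase, count from the minimum at the reactant end of the path. Between M06-2X/def2-TZVP and ωB97M-V/def2-TZVP this step's barrier moves by -0.8 kcal/mol: from 60.8 kcal/mol to 60.0 kcal/mol. Among the 297 steps of its class computed alike the median move is -0.6 kcal/mol; between -1.4 kcal/mol and +2.3 kcal/mol lie eight of ten: this step lies inside that span. The class's median move, -0.6 kcal/mol, is smaller than the allowance, so it is the allowance that counts; the barrier at ωB97M-V/def2-TZVP of a next step computed alike is estimated by its barrier at M06-2X/def2-TZVP with the class's median added, give or take 2.9 kcal/mol: it held in eight of ten or more of these steps. With nothing added this step's barriers at M06-2X/def2-TZVP and at ωB97M-V/def2-TZVP lie 0.8 kcal/mol apart; the class's median added gives a sum of 60.2 kcal/mol, 0.2 kcal/mol away: within the allowance. The 297 steps counted include this step.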